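In `C[C:1]1=[CH:2][CH:7]=[C:5](c2ccc(Cl)cc2)[CH2:8][S:4](=O)(=O)[CH2:6]1>>C[C:1](/[CH:2]=[CH:7]\[C:5](c1ccc(Cl)cc1)=[CH2:8])=[CH2:6].O=[S:4]=O` the bonds that have to break are C8-S4 and C6-S4, and the drawing marks no bond as formed. As drawn, from left to right, this step is a cheletropic loss of sulfur dioxide from a 2,7-dihydrothiepine 1,1-dioxide to a hexa-1,3,5-triene whose middle double bond is cis along the chain. The starting material is `C[C:1]1=[CH:2][CH:7]=[C:5](c2ccc(Cl)cc2)[CH2:8][S:4](=O)(=O)[CH2:6]1`, a seven-membered ring of six carbons and one sulfur. S4 carries two oxygens, each drawn with a double bond, and it sits between two methylene carbons, C6 and C8. Neither of these carbons carries a substituent beyond its two hydrogens. From C6 the ring runs on to C1, which bears a methyl group and is double-bonded to C2. C2 is singly bonded to C7, these two carbons each carry one hydrogen, and C7 is double-bonded to C5. C5 bears a para-chlorophenyl group and is joined to C8 by a single bond. The sulfur leaves with its two oxygens as `O=[S:4]=O`, and the ring opens to the carbon chain `[CH2:6]=[C:1](C)/[CH:2]=[CH:7]\[C:5](=[CH2:8])c1ccc(Cl)cc1`. C1-C6 rises to a double bond, C8-C5 rises to a double bond and C7-C2 rises to a double bond. C5-C7 drops to a single bond and C2-C1 drops to a single bond. C6 and C8 are now the two methylene ends of the chain, and S4 is bonded to its two oxygens alone. Gas phase, electronic energies, barriers from the reactant at its lowest located minimum; the geometries come from B3LYP-D3(BJ)/def2-SVP. +4.2 kcal/mol: by so much this step's barrier moves from B3LYP-D3(BJ)/def2-SVP, 23.2 kcal/mol, to B3LYP-D3(BJ)/def2-TZVP, 27.4 kcal/mol. In its class the 137 steps computed alike have a median move of +4.9 kcal/mol; eight of ten are found in the span from +4.3 kcal/mol to +5.3 kcal/mol: this step lies under the lower end of that span. For a next step computed alike expect the barrier at B3LYP-D3(BJ)/def2-TZVP within 0.6 kcal/mol of its barrier at B3LYP-D3(BJ)/def2-SVP plus the class's median: eight of ten or more of the steps counted came within the allowance. Left as it stands, this step's 23.2 kcal/mol at B3LYP-D3(BJ)/def2-SVP lies 4.2 kcal/mol from its barrier at B3LYP-D3(BJ)/def2-TZVP; once the median is added the distance is 0.7 kcal/mol (the sum: 28.1 kcal/mol): outside the allowance. This step is itself among the 137 steps counted. This step's barrier is better taken from ωB97M-V/def2-TZVP, which on the same geometries gives 39.7 kcal/mol.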